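`C[C@:9]1([CH:3]=O)[CH:2]=[CH:4][CH:1]=[C:6]1c1ccccc1Cl>>C[C:9]1=[C:6](c2ccccc2Cl)[CH:1]=[CH:4][C@@H:2]1[CH:3]=O`

`C[C@@:9]1([CH:3]=O)[CH:2]=[CH:4][CH:1]=[C:6]1C1CCCC1>>C[C:9]1=[C:6](C2CCCC2)[CH:1]=[CH:4][C@H:2]1[CH:3]=O`

The two reactions drawn here belong to one class: read from left to right, each is a [1,5]-sigmatropic shift of an acyl group around a cyclopentadiene ring.

The single change between the two structures is the group on C6: the 2-chlorophenyl member carries a 2-chlorophenyl ring there, the cyclopentyl member a cyclopentyl ring. The methyl group, the formyl group and the central ring are common to both. Each starting molecule is built on a ring of five carbons. Going round it from C9, the saturated carbon, you pass C2, C4, C1 and C6 and return to C9, with double bonds drawn at C2-C4 and C1-C6. C9 holds the methyl group and the formyl group, whose carbon is C3. In both members the C3-C2 bond forms and the C3-C9 bond breaks, so the formyl group leaves C9 for its ring neighbour C2. In the same step, C9-C6 and C4-C1 each rise to a double bond, while C2-C4 and C1-C6 each drop to a single bond. The changed group sits next to the reacting atoms: C6 takes part in neither C3-C2 nor C3-C9, and it is bonded directly to C9, the atom where C3-C9 breaks. In the products, C9 holds the methyl group and is double-bonded to C6, which keeps its group, and C2 holds a hydrogen and the formyl group.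

Each structure is optimised at B3LYP-D3(BJ)/def2-SVP, and the harmonic frequencies are computed on it at the same level; both members' barriers are counted from the reactant at its lowest located minimum; the level and the medium stay the same throughout: B3LYP-D3(BJ)/def2-SVP, in the gas phase; which barrier is the lower is said only for gaps over 1.0 kcal/mol; for the free energies every molecule counts as an ideal gas at 1 atm and 298.15 K. The 2-chlorophenyl member's barrier stands at 13.3 kcal/mol and the cyclopentyl member's at 15.0 kcal/mol in electronic energy, a gap of 1.7 kcal/mol with the 2-chlorophenyl member as the lower. The 2-chlorophenyl member comes to a barrier of 12.7 kcal/mol in free energy, the cyclopentyl member to one of 14.2 kcal/mol; between the two lies a gap of 1.5 kcal/mol, the 2-chlorophenyl member being the lower. The 2-chlorophenyl member's barrier moves by -0.6 kcal/mol from electronic energy to free energy, the cyclopentyl member's by -0.8 kcal/mol; taken as the cyclopentyl member's barrier less the 2-chlorophenyl member's, the gap is +1.7 kcal/mol in electronic energy and +1.5 kcal/mol in free energy, a move of 0.2 kcal/mol. Across 155 counted pairs of 129 reactions in this class, by size, the median move is 0.6 kcal/mol for a barrier and 0.5 kcal/mol for a gap, and eight gaps of ten move by 1.0 kcal/mol or less; counted over the 65 pairs whose gap is called in electronic energy: the same order in free energy in 55, the other order in none, too close to call in 10; this pair is among those counted. As for a further pair of this class, the estimate of the gap in free energy is the gap in electronic energy, to within 1.0 kcal/mol in eight cases of ten; against a gap's 0.5 kcal/mol, a barrier's own median move is 0.6 kcal/mol: more, but not twice as much; none of these numbers says how accurate the harmonic treatment is. For this pair the gap's move is 0.2 kcal/mol: within the 1.0 kcal/mol that covers eight cases of ten; the order of the two holds, with the 2-chlorophenyl member the lower in electronic energy as in free energy.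

How often such an estimate holds was counted on some computed cases of the class; for further cases it may hold less often.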